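Let us begin with what stands on the board. `Cl[C:5]#[N+:6][N-:1]c1ccccc1` carries a chlorine on C5 and a phenyl ring on N1, with N6 between them. `Fc1ccccc1[C:3]#[CH:7]` carries a fluorinated phenyl ring on C3 and a single hydrogen on C7. The fluorine stands on the ring carbon next to the one bound to C3.

We want the two ends of the chlorine-bearing molecule, C5 and N1, joined to the two alkyne carbons, C3 and C7. That closes a ring of five atoms, and there are two ways to pair these four atoms. On the path we call substituted carbon at nitrogen, C5-C7 forms and N1-C3 forms: `Cl[C:5]#[N+:6][N-:1]c1ccccc1.Fc1ccccc1[C:3]#[CH:7]>>Fc1ccccc1-[c:3]1[n:1](-c2ccccc2)[n:6][c:5](Cl)[cH:7]1`. The fluorinated ring then stands on the ring carbon bound to N1, in `Fc1ccccc1-[c:3]1[cH:7][c:5](Cl)[n:6][n:1]1-c1ccccc1`. On the path we call substituted carbon at carbon, C5-C3 forms and N1-C7 forms: `Cl[C:5]#[N+:6][N-:1]c1ccccc1.Fc1ccccc1[C:3]#[CH:7]>>Fc1ccccc1-[c:3]1[c:5](Cl)[n:6][n:1](-c2ccccc2)[cH:7]1`. The fluorinated ring and the chlorine then stand on neighbouring ring carbons, C3 and C5, in `Fc1ccccc1-c1cn(-c2ccccc2)nc1Cl`.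

What should we look for in these structures? The forecaster reasoned that the filled frontier orbital of the chlorine-bearing molecule would have its largest lobe on C5, since the anionic nitrogen would push density through to the far carbon. The forecaster expected that the empty orbital of the alkyne would be larger on C7, since the aryl ring would diminish the lobe on C3. Large lobe with large lobe should pair C5 with C7 and leave N1 to bond with C3. The forecaster expected that the substituted carbon at nitrogen path would have the lower barrier. The other path would also have to pay for an orbital mismatch. The forecaster guessed a definite size for the gap between the two barriers.

What follows is electronic energy at ωB97M-V/def2-TZVP on geometries from B3LYP-D3(BJ)/def2-SVP in the gas phase wherever nothing else is named, with each barrier counted from the separated molecules. The blind forecast that the substituted carbon at nitrogen path would have the lower barrier holds: the barrier in electronic energy above the separated molecules at ωB97M-V/def2-TZVP//B3LYP-D3(BJ)/def2-SVP in the gas phase on the substituted carbon at carbon path, 5.1 kcal/mol, is higher than that on the substituted carbon at nitrogen path, 2.0 kcal/mol. As for the size of the separation, the blind forecast of 2.5 kcal/mol for the gap by which the substituted carbon at nitrogen path would lie below the other, both barriers taken in electronic energy above the separated molecules at ωB97M-V/def2-TZVP//B3LYP-D3(BJ)/def2-SVP in the gas phase, came out 0.6 kcal/mol too small, which counts as a hit.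

Now we set the two barriers side by side. In the calculation, the barrier in electronic energy above the separated molecules at ωB97M-V/def2-TZVP//B3LYP-D3(BJ)/def2-SVP in the gas phase of the substituted carbon at carbon path lies 3.1 kcal/mol above that of the substituted carbon at nitrogen path. The substituted carbon at nitrogen path is favoured over the substituted carbon at carbon path, of the paths computed.

What about the products? Each path ends in a ring of five atoms, and the reaction energy in electronic energy between the separate, relaxed molecules of the two sides at ωB97M-V/def2-TZVP//B3LYP-D3(BJ)/def2-SVP in the gas phase on the substituted carbon at nitrogen path, -116.6 kcal/mol, and that on the substituted carbon at carbon path, -116.7 kcal/mol, are about the same.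

Before we look at the transition states, a word on the bookkeeping: charges are IAO charges and bond orders are Wiberg bond orders in the IAO basis, at B3LYP-D3(BJ)/def2-SVP. In each path the reacting atoms form a ring of five atoms at the transition state. Where does that point stand on the way from the reactants to the ring? The transition state is early in both paths. Placing the paths next to each other there, the two paths are about the same in the mean share of their change in bond order that the two forming bonds have made, the charge on C5 and the charge on N1, all at the transition state.

What differs is how the two new bonds share the work. The synchronicity at the transition state of the substituted carbon at carbon path, 1.00, is larger than that at the transition state of the substituted carbon at nitrogen path, 0.67. Looking at the two new bonds of the second path, C5-C3 and N1-C7 are about equally far along at the transition state of the substituted carbon at carbon path.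

The alkyne carbons deserve a look as well. On the path we named at the start, we read a charge of -0.20 e on C7 at the transition state of the substituted carbon at nitrogen path and a charge of -0.02 e on C3. Turning to the other path, we read a charge of -0.19 e on C7 at the transition state of the substituted carbon at carbon path and a charge of -0.04 e on C3.

One last line goes on the board. The barrier in electronic energy above the separated molecules at B3LYP-D3(BJ)/def2-SVP in the gas phase on the substituted carbon at nitrogen path, -3.1 kcal/mol, is lower than that on the substituted carbon at carbon path, 1.5 kcal/mol.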